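Question: what do the two molecules of this step become, and which bonds change between the two sides?

In `C1CC1[N+:2](=[CH2:8])[O-:7].Fc1cc(F)cc([C:6]#[N:3])c1>>Fc1cc(F)cc([C:6]2=[N:3][CH2:8][N:2](C3CC3)[O:7]2)c1`, a cyclopropyl group sits on N2 of the nitrone, and a phenyl ring carrying two fluorine atoms sits on C6 of the cyano group. The step drawn here, read from left to right, is a 1,3-dipolar cycloaddition of a nitrone to a cyano group.

The nitrone, `[CH2:8]=[N+:2]([O-:7])C1CC1`, has a double bond C8-N2, and its carbon end, C8, is a methylene end with two hydrogens. The other molecule, `[N:3]#[C:6]c1cc(F)cc(F)c1`, carries both fluorine atoms meta to C6, and N3 is the terminal atom of the cyano group, joined to C6 by a triple bond. The product, `Fc1cc(F)cc([C:6]2=[N:3][CH2:8][N:2](C3CC3)[O:7]2)c1`, is one molecule with a ring of five atoms: O7, C6, N3, C8 and N2. Two bonds are new on the product side. C8-N3 forms between the methylene end of the nitrone and the nitrogen of the cyano group, and O7-C6 forms between the nitrone oxygen and the cyano carbon. No bond between the labelled atoms is gone outright. C8-N2 drops to a single bond, and N3-C6, a triple bond in the reactant, is a double bond in the ring. The nitrone is drawn with a formal positive charge on N2 and a formal negative charge on O7, and the product is drawn with neither charge.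

Throughout this class two molecules become one; the geometries, the harmonic frequencies and the energies all come from one level, B3LYP-D3(BJ)/def2-SVP in the gas phase; the two reaction energies told here are taken between the separate, relaxed molecules of the two sides, as the product side's energy less the reactant side's. The correction of this step is +3.6 kcal/mol: its reaction energy is -30.0 kcal/mol in electronic energy and -26.4 kcal/mol with zero-point energy. The correction is a change in zero-point energy, the energy that every vibration keeps even at absolute zero: where two molecules join, part of their translation and rotation turns into new vibrations, which add to the product side's zero-point energy. Leaving the class aside and counting all 22,029 computed steps in which two molecules become one, none larger than 28 non-hydrogen atoms, the correction has a median of +4.5 kcal/mol, and four in five lie between +3.4 kcal/mol and +5.6 kcal/mol; without a class to go by, the estimate is the electronic reaction energy plus 4.5 kcal/mol, give or take 1.1 kcal/mol. That margin comes from the classes counted, most of them cycloadditions, and holds less often outside them. Counting this class alone, 67 steps give a median correction of +3.6 kcal/mol, four in five between +3.3 kcal/mol and +3.8 kcal/mol; this step lies inside that range. Knowing the class sharpens the estimate: add 3.6 kcal/mol to the electronic reaction energy of a further step to reach the one with zero-point energy, margin 0.3 kcal/mol, that range's farthest reach from its median; what the margin covers is the correction's spread, not the error of a reaction energy. For this step the count of molecules alone leads to -25.5 kcal/mol, the calculation to -26.4 kcal/mol: a gap of 0.9 kcal/mol, inside the count's margin of 1.1 kcal/mol. The class's rule on this step: -30.0 kcal/mol plus 3.6 kcal/mol gives -26.4 kcal/mol, which is the computed value to the tenth; the nearer estimate is the class's.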